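`FC(F)(F)O/[CH:5]=[CH:6]/[CH:9]=[CH:8]/CCCC[CH:1]=[CH2:4]`

Notes to self, reading the drawing first. A trifluoromethoxy group sits on C5, at the end of a conjugated diene running from C5 through C8. C8 carries a chain of four methylenes, and that chain ends at C1, which is doubly bonded to the methylene end C4. As drawn: `FC(F)(F)O/[CH:5]=[CH:6]/[CH:9]=[CH:8]/CCCC[CH:1]=[CH2:4]>>FC(F)(F)O[C@H:5]1[CH2:4][C@@H:1]2CCCC[C@H:8]2[CH:9]=[CH:6]1`. As drawn, from left to right, this step is an intramolecular Diels-Alder reaction.

Two bonds form, C5-C4 and C8-C1. C9-C6 rises to a double bond, and C8-C9, C6-C5 and C1-C4 each drop to a single bond. The product as drawn holds two fused six-membered carbon rings, and the trifluoromethoxy group stands on the ring that keeps the double bond. The ring fusion at this saddle point is trans.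

What should the barrier look like from the structures alone? The forecaster reasoned that the trifluoromethyl group would mute the oxygen's donation, and it expected no strong electronic push from that substituent. The forecaster expected a thermal and essentially unpolarized step with an unactivated alkene. The forecaster judged that the tether would not lower the electronic barrier much, and it expected some cost as the tether folds. On the energy released, the forecaster reasoned that turning two pi bonds into two sigma bonds while keeping one pi bond should be strongly exothermic. It expected the lost diene conjugation and the new rings to trim that gain slightly.

What follows is electronic energy at ωB97M-V/def2-TZVP on geometries from B3LYP-D3(BJ)/def2-SVP in the gas phase wherever nothing else is named, with each barrier counted from the minimum at the reactant end of the path. For the trans saddle point the calculation finds a barrier in electronic energy above the minimum at the reactant end of the path at ωB97M-V/def2-TZVP//B3LYP-D3(BJ)/def2-SVP in the gas phase that comes to 21.1 kcal/mol. The blind forecast of 24.0 kcal/mol for the barrier in electronic energy above the minimum at the reactant end of the path at ωB97M-V/def2-TZVP//B3LYP-D3(BJ)/def2-SVP in the gas phase was 2.9 kcal/mol too high.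

Now the other ways to quote that same saddle point. Zero-point energy is the first correction, and with it the step has a barrier in electronic energy with zero-point energy above the minimum at the reactant end of the path at ωB97M-V/def2-TZVP//B3LYP-D3(BJ)/def2-SVP in the gas phase that comes to 22.0 kcal/mol. Enthalpy comes next, with a barrier in enthalpy above the minimum at the reactant end of the path at ωB97M-V/def2-TZVP//B3LYP-D3(BJ)/def2-SVP in the gas phase that comes to 20.6 kcal/mol. Free energy brings a barrier in free energy (harmonic, 1 atm) above the minimum at the reactant end of the path at ωB97M-V/def2-TZVP//B3LYP-D3(BJ)/def2-SVP in the gas phase that comes to 25.4 kcal/mol. The treatment of the low modes is the next choice, and it brings a barrier in free energy (low modes after Grimme, 1 atm) above the minimum at the reactant end of the path at ωB97M-V/def2-TZVP//B3LYP-D3(BJ)/def2-SVP in the gas phase that comes to 24.1 kcal/mol.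

The standard state of a dissolved species' free energy is the fixed reference concentration at which that species is counted. On that footing the two treatments give a barrier in free energy (harmonic, 1 M) above the minimum at the reactant end of the path at ωB97M-V/def2-TZVP//B3LYP-D3(BJ)/def2-SVP in the gas phase that comes to 25.4 kcal/mol and a barrier in free energy (low modes after Grimme, 1 M) above the minimum at the reactant end of the path at ωB97M-V/def2-TZVP//B3LYP-D3(BJ)/def2-SVP in the gas phase that comes to 24.1 kcal/mol.

Now where the step leads. The path closes with a reaction energy in electronic energy between the minima at the two ends of the path at B3LYP-D3(BJ)/def2-SVP in the gas phase that comes to -46.4 kcal/mol. The step delivers a reaction energy in electronic energy between the minima at the two ends of the path at ωB97M-V/def2-TZVP//B3LYP-D3(BJ)/def2-SVP in the gas phase that comes to -48.9 kcal/mol. The blind forecast of -40.0 kcal/mol for the reaction energy in electronic energy between the minima at the two ends of the path at ωB97M-V/def2-TZVP//B3LYP-D3(BJ)/def2-SVP in the gas phase was 8.9 kcal/mol too high.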